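At the reactant end of the path stand two separate molecules, with no bond between them. The step as drawn is `C=C/[CH:9]=[N+:5](/C)[O-:6].N#C/[CH:7]=[CH:4]/C#N>>C=C[C@@H:9]1[N:5](C)[O:6][C@@H:4](C#N)[C@@H:7]1C#N`.

One molecule holds a chain of three atoms, C9, N5 and O6. C9 carries a vinyl group and one hydrogen and is double-bonded to N5. N5 carries a methyl group and the formal positive charge. O6 is singly bonded to N5 and carries the formal negative charge. The other molecule is built around the carbon-carbon double bond C7-C4, with one cyano group on each of its two carbons.

The step drawn here, read from left to right, is a 1,3-dipolar cycloaddition of a nitrone to an alkene.

Comparing the two sides of the drawing, two bonds form: C9-C7 and O6-C4. Each of them joins one end of the three-atom chain to one carbon of the other molecule. C9-N5 drops to a single bond, and so does C7-C4. In the drawn product the atoms C9, N5, O6, C4 and C7 make up a five-membered ring. N5 and O6 stay bonded to each other there, and N5 has three single bonds, to C9, to O6 and to the methyl carbon. The product carries neither formal charge. The vinyl group stays on C9 and keeps its double bond, and each cyano group stays on its carbon and keeps its triple bond.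

The drawing leaves open the energy along the way and the place of the summit. What follows is electronic energy at B3LYP-D3(BJ)/def2-SVP in the gas phase, with each barrier counted from the complex of the two partners, wherever nothing else is named. The charges are IAO charges and the bond orders are of Wiberg's kind, in the IAO basis.

The atoms to watch are C9 and C7 on one side, O6 and C4 on the other. 23% into the stretch of the path in which the bonds change, the electronic energy at B3LYP-D3(BJ)/def2-SVP in the gas phase stands at 7.3 kcal/mol above the complex of the two partners; C9-C7 is 2.68 Å long (bond order 0.08), O6-C4 is 2.27 Å long (0.15).

Where does the transition state lie? The transition state comes at 62% of the stretch of the path in which the bonds change.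

How high does it stand? The calculation finds a barrier that comes to 16.9 kcal/mol above the complex of the two partners, in electronic energy at B3LYP-D3(BJ)/def2-SVP in the gas phase. Beside it stands a barrier that comes to 17.2 kcal/mol above the complex of the two partners, in electronic energy at ωB97M-V/def2-TZVP//B3LYP-D3(BJ)/def2-SVP in the gas phase.

Is the transition state early, central or late? Early or late is judged here by the bond orders: on average the two forming bonds have come 48% of their way at the transition state (early under 40%, late over 60%), which makes it central; the place on the way, in per cent of the stretch, is a second measure. The path runs in one stage.

Return now to the bonds C9-C7 and O6-C4. 96% into the stretch of the path in which the bonds change, the electronic energy at B3LYP-D3(BJ)/def2-SVP in the gas phase stands at 1.4 kcal/mol above the complex of the two partners; C9-C7 is 1.74 Å long (bond order 0.81), O6-C4 is 1.49 Å long (0.89).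

The point at 96% of that stretch is not the path's end: its energy stands 6.0 kcal/mol above the minimum at the product end of the path. For the whole step the calculation gives a reaction energy that comes to -4.6 kcal/mol between the minima at the two ends of the path, in electronic energy at B3LYP-D3(BJ)/def2-SVP in the gas phase. With the geometries unchanged, a better level, ωB97M-V/def2-TZVP, gives this step a reaction energy of -15.3 kcal/mol.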